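`[H]/N=[CH:5]\C.N[NH:9]N>>[H]/N=[C:5](\C)[N:9](N)N.[H][H]` Which bond has come furthest at the transition state: the new one between the imine carbon and the central nitrogen of the three-nitrogen chain, the new one between the two hydrogens, or one of the two old bonds to hydrogen? An imine with a methyl group and a hydrogen on its carbon meets a chain of three nitrogens. C5-N9 and H5-H9 form, C5-H5 and N9-H9 break, and dihydrogen leaves; the reacting atoms make a ring of four atoms at the transition state. In the calculation, where the path begins and where it ends, the molecules lie side by side in one complex.

Reactant end of the path, transition state, product end: in that order, the Wiberg orders (IAO basis, at B3LYP-D3(BJ)/def2-SVP) of the bonds that change: H5-H9 0.00, 0.20, 0.98; C5-N9 0.02, 0.83, 1.11; C5-H5 0.92, 0.27, 0.00; N9-H9 0.92, 0.64, 0.01. For the four bonds of that ring, of the bonds that form or break, C5-N9, which forms, has come furthest at the transition state, 74% of its change in bond order, and H5-H9, which forms, least, 20%. C5-N9 joins the imine carbon, which keeps its methyl group and its double bond to nitrogen, to the middle nitrogen, which keeps its two amino groups; H5-H9 is the bond of the departing dihydrogen.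

Atom by atom, the IAO charge, at B3LYP-D3(BJ)/def2-SVP, in e at the reactant end of the path, the transition state, the product end: H5 0.13, -0.43, -0.01; C5 0.08, 0.25, 0.25; N9 -0.23, 0.07, -0.03; H9 0.25, 0.26, 0.00. H5 is the hydrogen drawn on the imine carbon, next to the methyl group, and on the way to the transition state H5 has become more negative by 0.56 e: the largest such shift among the named atoms. N9 is the central nitrogen of the chain, flanked by two amino groups and drawn with H9 on it, and the largest shift toward positive charge among the named atoms on the way to the transition state is N9's: 0.30 e. Summed without regard to sign, the charge on the named atoms is larger at the transition state than at either end of the path. Reactant end of the path, transition state, product end: in that order, the sum of the Wiberg orders of the changing bonds that end at one atom: H5 (H5-H9 and C5-H5): 0.92, 0.47, 0.98, the transition state's the lowest of the three; N9 (C5-N9 and N9-H9): 0.94, 1.47, 1.12, the transition state's the highest of the three. For the exchange of H5 on the imine carbon against the diaminoamino group, the computed path has a barrier in electronic energy above the separated molecules at ωB97M-V/def2-TZVP//B3LYP-D3(BJ)/def2-SVP in the gas phase that comes to 62.2 kcal/mol.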